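`CC(C)[C:2]([C:4](C)=[O:1])=[C:6]=[O:8].[CH:5]#[CH:7]>>CC(C)[c:2]1[c:4](C)[o:1][cH:5][cH:7][c:6]1=[O:8]`

`C[C:4](=[O:1])[C:2](C(F)(F)F)=[C:6]=[O:8].[CH:5]#[CH:7]>>C[c:4]1[o:1][cH:5][cH:7][c:6](=[O:8])[c:2]1C(F)(F)F`

As drawn, from left to right, either reaction is a [4+2] cycloaddition of an alpha-oxoketene with an alkyne to a 4H-pyran-4-one.

The one change: the isopropyl member has an isopropyl group on C2, the trifluoromethyl member a trifluoromethyl group on C2, and every other atom is drawn alike. Each ketene is an open chain: C2 is joined by a double bond to C6, C6 carries O8 by a double bond, and C2 also holds an acetyl group, with C4 as its carbonyl carbon and O1 as its oxygen. The other molecule in both reactions is acetylene, with the triple bond C5-C7. For both members, two bonds form: O1-C5 and C6-C7. No bond breaks as drawn. C4-C2 rises to a double bond. O1-C4 drops to a single bond. C2-C6 drops to a single bond. C5-C7 goes from triple to double. The varied group sits on C2, which takes part in neither new bond; C2 stands directly next to C6, one end of C6-C7, and next to C4. Both products are six-membered rings, running O1, C5, C7, C6, C2, C4, with O8 as a carbonyl oxygen on C6, a methyl group on C4, and the varied group on C2.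

The numbers compared are barriers at B3LYP-D3(BJ)/def2-SVP in the gas phase; for either member a barrier is the height above the separated molecules; the geometries come from B3LYP-D3(BJ)/def2-SVP for both kinds of energy, the harmonic frequencies from the same level; which barrier is the lower is said only for gaps over 1.0 kcal/mol; a free energy here means 298.15 K and an ideal gas at 1 atm for every molecule; the free energy, unlike the electronic energy, counts that two separate molecules give up free motion to reach one saddle point.

In electronic energy the calculation gives 18.7 kcal/mol for the isopropyl member and 15.1 kcal/mol for the trifluoromethyl member; the trifluoromethyl member's is the lower by 3.6 kcal/mol.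

In free energy, the isopropyl member has a barrier of 30.5 kcal/mol and the trifluoromethyl member one of 26.5 kcal/mol; between the two lies a gap of 4.0 kcal/mol, the trifluoromethyl member being the lower.

With the change of the kind of energy the isopropyl member's barrier moves by +11.8 kcal/mol and the trifluoromethyl member's by +11.4 kcal/mol; with its sign, as the trifluoromethyl member's barrier less the isopropyl member's, the gap reads -3.6 kcal/mol and then -4.0 kcal/mol: a move of 0.4 kcal/mol.

Over 299 counted pairs, made of 216 reactions of this class, the median size of a barrier's move is 12.7 kcal/mol, that of a gap's move 0.5 kcal/mol; 0.8 kcal/mol or less holds for eight of ten gaps; counted over the 196 pairs whose gap is called in electronic energy: the same order in free energy in 170, the other order in none, too close to call in 26; this pair is one of those counted.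

With a further pair of the class in view, the estimate of the gap in free energy is the gap in electronic energy, to within 0.8 kcal/mol in eight cases of ten; a single barrier is another matter: its median move, 12.7 kcal/mol, is at least twice the gap's, 0.5 kcal/mol; what is counted is how the change of the kind of energy carries through a pair, not the error of the harmonic treatment.

Worked on this pair: a move of 0.4 kcal/mol, within the 0.8 kcal/mol that eight of ten keep; the pair's order holds: the trifluoromethyl member has the lower barrier in electronic energy and in free energy.

How often such an estimate holds was counted on some computed cases of the class; for further cases it may hold less often.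

The electronic barriers are better taken from ωB97M-V/def2-TZVP, which on the same geometries gives 25.6 kcal/mol for the isopropyl member and 22.4 kcal/mol for the trifluoromethyl member.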